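Let me start where the forecaster started, with the drawn structures alone. The reactant is `C=[CH:7][C:8](=[O:5])[C:9](C)=[C:1](N)N` and the product is `C=[CH:7][C:1](N)(N)[C:9](C)=[C:8]=[O:5]`. The vinyl carbon C7 sits on the carbonyl carbon C8. In the product it sits on C1, the carbon that bears the two amino groups. So C8-C7 breaks and C1-C7 forms. C9, with its methyl group, lies between C8 and C1. I count the reacting atoms: C7, C8, C9, C1. That is a ring of four atoms at the transition state.

Now the forecaster's first thought. The forecaster pictured a shift of a carbon group across a three-atom span, with C7 bridging both ends at once. It reasoned that such a shift along a carbon chain would be disfavoured by its orbitals, so it expected a heavy electronic price. It expected both partial bonds to C7 to be long at the saddle point.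

Then came the substituents. The forecaster argued that the two amino groups would push density toward C9 and C8, and that O5 could take on anionic character. It thought C1 would then accept the incoming C7. The forecaster concluded that this push-pull character should bring the cost down from that of a bare hydrocarbon.

Then the product side. The forecaster reasoned that the product would have lost the conjugation between the diamino end and the carbonyl group, so it expected an uphill step. From that it inferred a transition state that should lie toward the product. It expected the breaking bond to be quite stretched there, and it expected the forming bond to be past its midpoint.

That is the forecast. I move on to the calculation, and I take geometry before energy.

How does the path run? The calculation says that the path runs in one stage. At the saddle point the calculation gives 2.00 Å for C1-C7 and 1.91 Å for C8-C7 at the transition state. For reference, it puts C8-C7 at 1.51 Å at the reactant end of the path, and C1-C7 at 1.53 Å at the product end of the path.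

Next I want to know how far the bonds have changed. A convention is needed here: bond orders are Wiberg bond orders in the IAO basis and charges are IAO charges, at B3LYP-D3(BJ)/def2-SVP. The calculation gives C1-C7 with a bond order of 0.44 at the transition state and C8-C7 with a bond order of 0.45. By this count, the two forming and breaking bonds have made 50% of their change in bond order on average. The calculation also gives a synchronicity of 0.91 at the transition state.

What about the atoms of the framework? The calculation finds C8-C9 with a bond order of 1.53 at the transition state and C1-C9 with a bond order of 1.00. On the migrating carbon the charge goes from -0.17 e on C7 at the reactant end of the path to -0.26 e on C7 at the transition state.

Now the energies. Another convention comes in: energies are given in electronic energy at ωB97M-V/def2-TZVP//B3LYP-D3(BJ)/def2-SVP in the gas phase, unless something else is named, and a barrier is counted from the minimum at the reactant end of the path. The calculation gives a 63.2 kcal/mol barrier in electronic energy above the minimum at the reactant end of the path at ωB97M-V/def2-TZVP//B3LYP-D3(BJ)/def2-SVP in the gas phase. Across the whole step it gives a reaction energy of 19.6 kcal/mol in electronic energy between the minima at the two ends of the path at ωB97M-V/def2-TZVP//B3LYP-D3(BJ)/def2-SVP in the gas phase.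

I go through the items one at a time. On the forming bond: the blind forecast of 1.95 Å for C1-C7 at the transition state came out 0.05 Å too short, which counts as a hit. On the breaking bond: the forecast of 2.15 Å for C8-C7 came out 0.24 Å too long. On the place of the saddle point along the path: the blind forecast that the transition state would be late does not hold: the saddle point is central. On the height of the climb: the blind forecast of 41.0 kcal/mol for the barrier in electronic energy above the minimum at the reactant end of the path at ωB97M-V/def2-TZVP//B3LYP-D3(BJ)/def2-SVP in the gas phase came out 22.2 kcal/mol too low.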